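Take the bonds that have to be made and broken in `[CH3:5][OH:3].CC(C)(c1cccc(Cl)c1)[CH:4]=[O:7]>>[CH2:5]=[O:3].CC(C)(c1cccc(Cl)c1)[CH2:4][OH:7]`: H5-C4 and H3-O7 form, H5-C5 and O3-H3 break. As drawn, from left to right, this step is an uncatalysed transfer of two hydrogens from an alcohol to a carbonyl group.

What are the two molecules? On the left stands methanol, `CO`, the alcohol, and beside it the aldehyde `CC(C)(C=O)c1cccc(Cl)c1`, which brings the carbonyl group. Neither carries a formal charge.

What sits at the reacting atoms? In methanol, C5 bears three hydrogens, H5 among them, and its fourth bond goes to O3. O3 bears H3. You can see that the alcohol gives up two hydrogens from two neighbouring atoms, one from its carbon and one from its oxygen.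

Now the aldehyde. C4 bears one hydrogen and is double-bonded to O7, and O7 carries no hydrogen. The remaining bond of C4 goes to a carbon with no hydrogen on it: that carbon holds two methyl groups and a benzene ring, and the ring has a chlorine atom meta to the point of attachment.

Which atom takes which hydrogen? H5 passes from carbon C5 to carbon C4, and H3 passes from oxygen O3 to oxygen O7.

What is new on the right? C5-O3 rises to a double bond in formaldehyde, `[CH2:5]=[O:3]`, where C5 bears two hydrogens. C4-O7 drops to a single bond in the alcohol `CC(C)([CH2:4][OH:7])c1cccc(Cl)c1`, where C4 now bears the former H5 beside its original hydrogen and O7 bears the former H3.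

On geometries from B3LYP-D3(BJ)/def2-SVP throughout: electronic energies in the gas phase, with barriers from the separated molecules. This step's barrier is 26.3 kcal/mol at B3LYP/def2-SVP and 21.5 kcal/mol at B3LYP-D3(BJ)/def2-SVP: it moves by -4.8 kcal/mol. The 38 steps of its class computed alike show -4.9 kcal/mol in the median for that change, eight of ten between -7.0 kcal/mol and -4.0 kcal/mol: this step lies inside that span. For a next step of this class computed alike: add the class's median to the barrier at B3LYP/def2-SVP and allow for 2.1 kcal/mol: so near the sum came to the barrier at B3LYP-D3(BJ)/def2-SVP in eight of ten or more of these steps. For this step the sum is 21.4 kcal/mol and the barrier at B3LYP-D3(BJ)/def2-SVP 21.5 kcal/mol: 0.1 kcal/mol apart, within the allowance. With the geometries unchanged, a better level, ωB97M-V/def2-TZVP, gives this step a barrier of 30.5 kcal/mol.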